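Notes to self, groups at the reacting atoms, straight off the drawing: `C[Si](C)(C)C[C:4](=O)[O:5]/[CH:8]=[N:9]/C>>C[Si](C)(C)C[C:4](=O)[N:9](C)[CH:8]=[O:5]`. The step drawn here, read from left to right, is a Mumm rearrangement.

The left side is one open-chain molecule. C4 is a carbonyl carbon, and the substituent on it is a methylene carrying a trimethylsilyl group. Its single bond to O5 ties it to C8, a carbon with one hydrogen on it and a double bond to N9. The methyl group on N9 is the only substituent that nitrogen has beyond C8. N9 and C4 are unbonded here, with O5 and C8 lying between them along the chain.

The right side is also one open-chain molecule, an imide. N9-C4 is the new bond, and O5-C4 is gone. One bond forms and one breaks, as drawn. C8-O5 rises to a double bond, and C8-N9 drops to a single bond. O5 begins as a link with two carbon partners and ends as a carbonyl oxygen with C8 as its single partner. N9 begins with two carbon partners and ends with three. C8, with its hydrogen, is now a formyl carbon on N9, and the acyl group built on C4 is the second carbonyl group on that nitrogen. No atom carries a formal charge on either side.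

The geometries, the harmonic frequencies and the energies all come from one level, B3LYP-D3(BJ)/def2-SVP in the gas phase; throughout this class one molecule becomes another; a reaction energy here is the product side's energy less the reactant side's, taken between the reactant and the product, each at its lowest located minimum; free energies are for ideal gases at 298.15 K, each species at 1 atm. This step's reaction energy is -20.5 kcal/mol in electronic energy and -19.2 kcal/mol in free energy: a correction of +1.3 kcal/mol. By itself the entropy term is +0.5 kcal/mol: no molecule is gained or lost, so little free motion is traded for vibration or back; zero-point energy and thermal enthalpy make up the other +0.8 kcal/mol of the correction. Leaving the class aside and counting all 14,077 computed steps in which one molecule becomes another, none larger than 26 non-hydrogen atoms, the corrections centre on a median of 0.0 kcal/mol, with four in five between -1.7 kcal/mol and +2.8 kcal/mol; so a step of no known class is estimated by its electronic reaction energy unchanged, with 2.8 kcal/mol as the margin. Among 147 counted steps of this class the median correction is +1.7 kcal/mol; +1.0 kcal/mol to +2.3 kcal/mol holds four in five; this step's own correction lies inside that range. To estimate the reaction energy in free energy of a further step of this class, add 1.7 kcal/mol to its electronic reaction energy and allow 0.7 kcal/mol, as far as that range reaches from the median; such a margin covers the correction alone and says nothing of how accurate either reaction energy is. Worked on this step, the rule by the count of molecules keeps -20.5 kcal/mol; computed: -19.2 kcal/mol; 1.3 kcal/mol apart, inside the count's margin of 2.8 kcal/mol. The class's rule on this step: -20.5 kcal/mol plus 1.7 kcal/mol gives -18.8 kcal/mol, 0.4 kcal/mol from the computed -19.2 kcal/mol, inside the class's margin of 0.7 kcal/mol; the nearer estimate is the class's.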